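On the left of `Clc1ccc([C:7]#[N+:5][S-:1])cc1.CO[C:8]#[CH:6]>>CO[c:8]1[c:7](-c2ccc(Cl)cc2)[n:5][s:1][cH:6]1`, a chlorophenyl ring sits on C7, with its chlorine opposite the point of attachment. C7 is triply bonded to N5, which carries the formal positive charge, and N5 is joined to S1, which carries the formal negative charge. In the second molecule, `[CH:6]#[C:8]OC`, a methoxy group sits on C8, and C6 at the other end of the triple bond bears a hydrogen. Two bonds form, C7-C8 and S1-C6. The drawing fixes which end meets which: the methoxy-bearing carbon meets the aryl-bearing carbon, and the hydrogen-bearing carbon meets sulfur. The product, `COc1csnc1-c1ccc(Cl)cc1`, has a five-membered ring. The step drawn here, read from left to right, is a 1,3-dipolar cycloaddition of a nitrile sulfide to an alkyne.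

One saddle point lies between these ends, and its barrier can be quoted as several numbers, each of them correct. How high is it? From which starting point is it counted, and what does that choice do to the figure? How far does the figure move when the same geometries are taken to other levels?

Energies are given in electronic energy at ωB97M-V/def2-TZVP//B3LYP-D3(BJ)/def2-SVP in the gas phase, unless something else is named, and a barrier is counted from the separated molecules. The calculation finds a barrier in electronic energy above the separated molecules at ωB97M-V/def2-TZVP//B3LYP-D3(BJ)/def2-SVP in the gas phase that comes to 12.0 kcal/mol.

The same saddle point also has a barrier in electronic energy above the complex of the two partners at ωB97M-V/def2-TZVP//B3LYP-D3(BJ)/def2-SVP in the gas phase that comes to 18.3 kcal/mol.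

The level on which the geometries were optimised also relates the two starting points. Counted from the complex of the two partners the barrier in electronic energy at B3LYP-D3(BJ)/def2-SVP in the gas phase is 7.8 kcal/mol higher than counted from the separated molecules. Keep basis-set superposition in mind: with a double-zeta basis, partners that sit close use each other's basis functions, so the complex and the saddle point both come out a few kcal/mol too low relative to the separated molecules.

The remaining question concerns the level. Across the levels, on the geometries optimised at B3LYP-D3(BJ)/def2-SVP, the saddle point's and those of the minima on both sides, the barrier in electronic energy above the separated molecules in the gas phase comes to 7.9 kcal/mol at B3LYP-D3(BJ)/def2-SVP, 7.7 kcal/mol at PBE0-D3(BJ)/def2-SVP, 10.1 kcal/mol at PBE0-D3(BJ)/def2-TZVP, 14.6 kcal/mol at ωB97X-D/def2-TZVP and 12.0 kcal/mol at ωB97M-V/def2-TZVP. Each later entry in that series can be read as a shift against the first, the level of the geometries. For the second, set against B3LYP-D3(BJ)/def2-SVP, PBE0-D3(BJ)/def2-SVP//B3LYP-D3(BJ)/def2-SVP moves the barrier, counted from the separated molecules, by 0.2 kcal/mol, which counts as about the same, both in electronic energy in the gas phase. For the third, set against B3LYP-D3(BJ)/def2-SVP, PBE0-D3(BJ)/def2-TZVP//B3LYP-D3(BJ)/def2-SVP raises the barrier, counted from the separated molecules, by 2.1 kcal/mol, both in electronic energy in the gas phase. For the fourth, set against B3LYP-D3(BJ)/def2-SVP, ωB97X-D/def2-TZVP//B3LYP-D3(BJ)/def2-SVP raises the barrier, counted from the separated molecules, by 6.7 kcal/mol, both in electronic energy in the gas phase.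

Where does the step lead? The path has a reaction energy in electronic energy between the minima at the two ends of the path at B3LYP-D3(BJ)/def2-SVP in the gas phase that comes to -78.9 kcal/mol. The step shows a reaction energy in electronic energy between the minima at the two ends of the path at ωB97M-V/def2-TZVP//B3LYP-D3(BJ)/def2-SVP in the gas phase that comes to -86.8 kcal/mol.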